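In `[C-:3]#[N+:1][CH:4](F)F` the carbon C4 carries one hydrogen and two fluorine atoms and is attached to N1, the positively charged nitrogen of an isocyano group whose terminal carbon C3 bears the negative formal charge. In the product `[N:1]#[C:3][CH:4](F)F` the same difluoromethyl carbon is attached to C3, and the formal charges are gone. As drawn, C4-N1 breaks and C4-C3 forms in the same step, while the two fluorine atoms and the hydrogen stay on C4 throughout.

A forecaster who saw only these structures pictured a three-centre passage in which C4 would be tied to both N1 and C3. The forecaster reasoned that the migrating carbon would take on partial cationic character at that point and that the two fluorine atoms should destabilise it. It reasoned further that the fluorine lone pairs could give something back to C4, so the climb should lie somewhat above that of a plain alkyl case. For the energy of reaction, the forecaster argued that the cyano arrangement should be strongly preferred over the isocyano one. The forecaster thought that the difluoromethyl group on N1 would make the reactant still less comfortable, so that the driving force should be slightly greater than for a simple alkyl group.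

A convention comes before any value: unless something else is named, an energy here is an electronic energy at ωB97M-V/def2-TZVP on geometries from B3LYP-D3(BJ)/def2-SVP in the gas phase, and a barrier is counted from the reactant at its lowest located minimum. For the migration of C4 the calculation finds a barrier in electronic energy above the reactant at its lowest located minimum at ωB97M-V/def2-TZVP//B3LYP-D3(BJ)/def2-SVP in the gas phase that comes to 44.2 kcal/mol. The blind forecast of 41.0 kcal/mol for the barrier in electronic energy above the reactant at its lowest located minimum at ωB97M-V/def2-TZVP//B3LYP-D3(BJ)/def2-SVP in the gas phase was 3.2 kcal/mol too low. On the balance between the two sides, the blind forecast of -26.0 kcal/mol for the reaction energy in electronic energy between the separate, relaxed molecules of the two sides at ωB97M-V/def2-TZVP//B3LYP-D3(BJ)/def2-SVP in the gas phase was 13.9 kcal/mol too low.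

This saddle point can be quoted in several kinds of energy. Starting from the bare electronic value, going from electronic energy to electronic energy with zero-point energy at B3LYP-D3(BJ)/def2-SVP in the gas phase lowers the barrier, counted from the reactant at its lowest located minimum, by 1.7 kcal/mol. At the next stage, going from electronic energy to enthalpy at B3LYP-D3(BJ)/def2-SVP in the gas phase lowers the barrier, counted from the reactant at its lowest located minimum, by 1.7 kcal/mol. The free energy of activation is the difference in free energy between the saddle point and the reactant, with thermal and entropic terms included on both. With every vibration treated as harmonic, going from electronic energy to free energy (harmonic, 1 atm) at B3LYP-D3(BJ)/def2-SVP in the gas phase lowers the barrier, counted from the reactant at its lowest located minimum, by 1.8 kcal/mol. Once the low modes are handled after Grimme, going from electronic energy to free energy (low modes after Grimme, 1 atm) at B3LYP-D3(BJ)/def2-SVP in the gas phase lowers the barrier, counted from the reactant at its lowest located minimum, by 1.6 kcal/mol. After the change of standard state, the harmonic treatment yields a barrier in free energy (harmonic, 1 M) above the reactant at its lowest located minimum at ωB97M-V/def2-TZVP//B3LYP-D3(BJ)/def2-SVP in the gas phase that comes to 42.4 kcal/mol.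

The starting point of the count remains. Counted along the path itself, the same saddle point gives a barrier in electronic energy above the minimum at the reactant end of the path at ωB97M-V/def2-TZVP//B3LYP-D3(BJ)/def2-SVP in the gas phase that comes to 44.2 kcal/mol.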